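I begin with what the forecaster had in front of it. It had the structures, the bonds that change, the level and the medium. It had no number from the calculation, so I keep its reasoning apart from what comes afterwards.

Here is the step as drawn: `COC(=O)C[NH2+:8][BH3-:9].C1CC1[N:4]=[CH2:3]>>COC(=O)C[NH:8][BH2:9].C1CC1[NH:4][CH3:3]`. The step drawn here, read from left to right, is a transfer of two hydrogens from an amine borane to an imine. Partner A is `[BH3-:9][NH2+:8]CC(=O)OC`, which bears H9, H8, N8 and B9, and partner B is `[CH2:3]=[N:4]C1CC1`, which bears C3 and N4.

I read the labels first. N8 carries H8 and B9. B9 carries H9. N8 also carries a methylene, and that methylene leads to the ester group. On the other side, C3 is a methylene end, doubly bonded to N4. N4 carries the three-membered ring. On the left, N8 bears a formal positive charge and B9 a formal negative one. On the right, both are neutral. H8 has to move from N8 to N4. H9 has to move from B9 to C3. So H8-N4 and H9-C3 form, and H8-N8 and B9-H9 break. C3-N4 drops to a single bond.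

Now the forecaster's reasoning. It reasoned that the neutral product on the boron side would be a strong pull. The forecaster expected a clearly downhill step. The forecaster concluded that the transition state would be early. The forecaster argued that the ester group would make the proton on N8 more acidic. It judged the methylene end at C3 to be open and electrophilic. It thought that N4 would be a reasonable proton acceptor. The forecaster pictured the hydrogen on boron running ahead of the one on nitrogen. B9-H9 should be stretched at the saddle point, with H9-C3 partly formed. H8 should still sit mostly on N8, with H8-N4 clearly the longer contact. The forecaster concluded that an acidic proton and an open acceptor would ease the barrier, and it reasoned that the strong pull would ease it too.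

I turn to the calculation. What kind of saddle point is this? The optimised structure has a single imaginary frequency of 1298i cm-1. Does the path pause anywhere on the way? The path has a single stage. Which pairing of frontier orbitals lies closer? The gap from the HOMO of partner A to the LUMO of partner B at B3LYP-D3(BJ)/def2-SVP, 7.1 eV, is larger than the gap from the HOMO of partner B to the LUMO of partner A at B3LYP-D3(BJ)/def2-SVP, 6.3 eV.

How high is the climb? I need the convention first. Unless something else is named, barriers are counted from the complex of the two partners and given in electronic energy, in the gas phase, at PBE0-D3(BJ)/def2-TZVP//B3LYP-D3(BJ)/def2-SVP. The step as a whole comes with a -22.1 kcal/mol reaction energy at PBE0-D3(BJ)/def2-TZVP//B3LYP-D3(BJ)/def2-SVP in the gas phase, in electronic energy, between the minima at the two ends of the path. The climb comes out as a barrier of 19.4 kcal/mol at PBE0-D3(BJ)/def2-TZVP//B3LYP-D3(BJ)/def2-SVP in the gas phase, in electronic energy, above the complex of the two partners. The blind forecast of 12.0 kcal/mol for the barrier in electronic energy above the complex of the two partners at PBE0-D3(BJ)/def2-TZVP//B3LYP-D3(BJ)/def2-SVP in the gas phase turned out 7.4 kcal/mol too low.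

Where do the two moving hydrogens stand? I take H8 now. It starts on N8, with H8-N8 at 1.04 Å at the reactant end of the path. The saddle structure then has H8-N8 at 1.26 Å at the transition state and H8-N4 at 1.31 Å. The forecast of 1.60 Å for H8-N4 turned out 0.29 Å too long. It ends on N4, with H8-N4 at 1.02 Å at the product end of the path.

Then H9. It starts on B9, with B9-H9 at 1.23 Å at the reactant end of the path. The saddle structure then has B9-H9 at 1.35 Å at the transition state and H9-C3 at 1.53 Å. The forecast of 1.45 Å for H9-C3 turned out 0.08 Å too short, which counts as a hit. It ends on C3, with H9-C3 at 1.11 Å at the product end of the path.

What moves in the imaginary mode? I look at the bonds around H8. H8-N4 makes up 40% of the stretching of the four forming and breaking bonds in the imaginary mode, and H8-N8 makes up 41% of the stretching of the four forming and breaking bonds in the imaginary mode. Now the bonds around H9. H9-C3 makes up 12% of the stretching of the four forming and breaking bonds in the imaginary mode, and B9-H9 makes up 7% of the stretching of the four forming and breaking bonds in the imaginary mode.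

Charges and bond orders come next, and I fix their meaning. Charges are IAO charges and bond orders are Wiberg bond orders in the IAO basis, at B3LYP-D3(BJ)/def2-SVP. On H9 I find a charge of -0.05 e on H9 at the reactant end of the path, then a charge of 0.02 e on H9 at the transition state. On N4 I find a charge of -0.24 e on N4 at the reactant end of the path, then a charge of -0.35 e on N4 at the transition state.

I compare the bonds in pairs. For the two that form: the bond order of H9-C3 at the transition state, 0.34, is smaller than that of H8-N4, 0.42. For the two that break: the bond order of H8-N8 at the transition state, 0.47, is smaller than that of B9-H9, 0.60. Along the path H8-N4 and H9-C3 change together. The forecaster's guess that the hydrogen on boron would run ahead of the one on nitrogen does not hold.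

My final question is how far along the saddle point stands. On average the four forming and breaking bonds stand at 39% of their change in bond order at the transition state. H8-N4, H9-C3, H8-N8 and B9-H9 are about equally far along at the transition state. The structure carries a synchronicity of 0.98 at the transition state. The blind forecast that the transition state would be early holds: the transition state is early.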